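What can be read off the drawn structures alone? The carbamoyl member is `C=[N:9][C:7](C)(C(N)=O)[O:1][CH3:2]`, the hydroxy member `C=[N:9][C:7](C)(O)[O:1][CH3:2]`. In both, C7 bears a methyl group, the methoxy oxygen O1 with its methyl carbon C2, and the imine nitrogen N9. The fourth group on C7 is what varies: a carbamoyl group in one, a hydroxy group in the other. C7 is itself a reacting atom. Between reactant and products, C2-N9 forms, C2-O1 breaks, the bond between C7 and N9 breaks, and C7-O1 rises to a double bond. The reacting atoms form a ring of four atoms at the transition state. The imine product `C=NC` is common to both members; the carbonyl product is `CC(=O)C(N)=O` or `CC(=O)O`.

What would one make of the change with no number at hand? The forecaster pictured C7 as carrying some positive character at the saddle point. It reasoned that the lone pair of a hydroxy group would push into C7 and stabilise the transition state. The forecaster thought the carbamoyl group would draw density away from C7. It also expected the acid product to be the better stabilised of the two carbonyl products. The forecaster concluded that the hydroxy member would have the lower barrier, and that the gap would be clear but not dramatic.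

Before any energy, its convention has to be known: what follows is electronic energy at B3LYP-D3/TZVP in the gas phase wherever nothing else is named, with each barrier counted from the reactant as the data set optimised it on its own. The energies are the RGD1 data set's own, at B3LYP-D3/TZVP; the set assigned each saddle point to its reaction with a trained classifier and reports no path followed from any of them at a DFT level; bond orders and charges are ours, at B3LYP-D3(BJ)/def2-SVP on the data set's geometries. On which member has which barrier, the blind forecast that the hydroxy member would have the lower barrier does not hold: the barrier in electronic energy at B3LYP-D3/TZVP in the gas phase (above the reactant as the data set optimised it on its own) for the hydroxy member, 63.1 kcal/mol, is higher than that for the carbamoyl member, 61.6 kcal/mol. As to the size of the difference: the blind forecast of 4.0 kcal/mol for the gap by which the hydroxy member would lie below the other, both barriers taken in electronic energy at B3LYP-D3/TZVP in the gas phase (above the reactant as the data set optimised it on its own), came out 5.5 kcal/mol too large. From one member to the other, the barrier in electronic energy at B3LYP-D3/TZVP in the gas phase (above the reactant as the data set optimised it on its own) of the hydroxy member lies 1.5 kcal/mol above that of the carbamoyl member.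

What do the two saddle points look like? A word on the measure comes next: by bond order is meant the Wiberg bond order in the IAO basis, at B3LYP-D3(BJ)/def2-SVP on the data set's geometries. The varied group stands on C7. The bond to ask about is the one from C7 to N9: the share of its change in bond order that N9-C7 has made at the transition state of the carbamoyl member, 12%, and the share of its change in bond order that C7-N9 has made at the transition state of the hydroxy member, 13%, are about the same. Its length is the next thing to know: N9-C7 at the transition state of the carbamoyl member, 1.50 Å, and C7-N9 at the transition state of the hydroxy member, 1.52 Å, are about the same. How does it stand beside the bonds at the methyl carbon? At the transition state of the carbamoyl member, C2-O1 is further along than N9-C7, and at the transition state of the hydroxy member, C7-N9 is less advanced than C2-O1. Then the methyl carbon's bond to oxygen, side by side: the share of its change in bond order that C2-O1 has made at the transition state of the carbamoyl member, 55%, and that at the transition state of the hydroxy member, 56%, are about the same. For the new bond to nitrogen, the share of its change in bond order that C2-N9 has made at the transition state of the carbamoyl member, 42%, and that at the transition state of the hydroxy member, 43%, are about the same. The distances around C2 are these: C2-N9 at the transition state of the carbamoyl member, 2.07 Å, and that bond at the transition state of the hydroxy member, 2.06 Å, are about the same, and C2-O1 at the transition state of the carbamoyl member, 2.09 Å, and that bond at the transition state of the hydroxy member, 2.08 Å, are about the same. On the position of the saddle point, the transition state is early in both members. One quantity remains, the energy between the two sides: the reaction energy in electronic energy at B3LYP-D3/TZVP in the gas phase (between the molecules of the two sides, each as the data set optimised it on its own) for the carbamoyl member, 1.2 kcal/mol, is higher than that for the hydroxy member, -6.3 kcal/mol.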